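`Cl[C:7]#[N+:8][O-:3].CN(C)C(=O)[C:4]#[N:1]`

Which bonds have to be made and broken here: C7-N1, O3-C4, or others as well? Read the step as drawn: `Cl[C:7]#[N+:8][O-:3].CN(C)C(=O)[C:4]#[N:1]>>CN(C)C(=O)[c:4]1[o:3][n:8][c:7](Cl)[n:1]1`. The step drawn here, read from left to right, is a 1,3-dipolar cycloaddition of a nitrile oxide to a nitrile.

Take the left side. One molecule, `Cl[C:7]#[N+:8][O-:3]`, is the nitrile oxide: a chain of chlorine, C7, N8 and O3, with C7-N8 drawn as a triple bond, a formal plus charge on N8 and a formal minus charge on O3. The other, `CN(C)C(=O)[C:4]#[N:1]`, is the nitrile. Its N1-C4 is drawn as a triple bond, N1 is a terminal nitrogen, and C4 carries the carbonyl carbon of a dimethylamide group.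

What is made? C7-N1 forms, joining the chlorine-bearing carbon of the nitrile oxide to the nitrogen of the nitrile. O3-C4 forms, joining the oxygen of the nitrile oxide to the carbon that carries the dimethylamide group. And what is broken? Every pair of atoms bonded on the left is still bonded on the right, and no bond is lost outright. You will find C7-N8 and N1-C4 again on the right, now as bonds of a ring, and N8 and O3 remain neighbours.

What does the saddle point look like in terms of these atoms? There C7, N8, O3, C4 and N1 form a ring of five atoms. The product, `CN(C)C(=O)[c:4]1[o:3][n:8][c:7](Cl)[n:1]1`, has a new ring of five atoms, closed by the two new bonds; in it C7 bears the chlorine, C4 bears the dimethylamide group, and the formal charges are gone.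

Barriers from the separated molecules, in electronic energy, in the gas phase, on geometries optimised at B3LYP-D3(BJ)/def2-SVP. The barrier of this step: 5.1 kcal/mol at B3LYP-D3(BJ)/def2-SVP; 7.4 kcal/mol at B3LYP-D3(BJ)/def2-TZVP; the move, +2.3 kcal/mol. Its class, 63 steps computed alike, has a median of +2.6 kcal/mol for that change, with eight of ten from +1.9 kcal/mol to +3.4 kcal/mol: this step lies inside that span. The barrier at B3LYP-D3(BJ)/def2-SVP with the class's median added came within 0.8 kcal/mol of the barrier at B3LYP-D3(BJ)/def2-TZVP in eight of ten or more of these steps: allow for as much on a next step of the class. For this step the sum is 7.7 kcal/mol and the barrier at B3LYP-D3(BJ)/def2-TZVP 7.4 kcal/mol: 0.3 kcal/mol apart, within the allowance; taken as it is, the barrier at B3LYP-D3(BJ)/def2-SVP misses that at B3LYP-D3(BJ)/def2-TZVP by 2.3 kcal/mol; this step is one of the 63 steps counted.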